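Reading `CC(=O)[C:8](C)=[N+:2]=[N-:9].COC[N:4]=[CH2:7]>>COC[N:4]1[N:9]=[N:2][C@:8](C)(C(C)=O)[CH2:7]1` from the groups outward: the diazo carbon C8 carries a methyl group and an acetyl group and is doubly bonded to N2, the central nitrogen, which bears the formal plus charge; the terminal N9 bears the formal minus charge. The imine has a methylene end at C7, double-bonded to N4, and N4 carries a methoxymethyl group. The step drawn here, read from left to right, is a 1,3-dipolar cycloaddition of a diazo compound to an imine. Two bonds form: C8-C7 joins the diazo carbon to the methylene end, and N9-N4 joins the terminal nitrogen to the imine nitrogen. C8-N2 drops to a single bond, and C7-N4 drops to a single bond. New in the product is a five-membered ring closed by those two bonds, with both formal charges gone. C8 now bears the methyl group, the acetyl group, N2 and C7, and it is a stereocentre as drawn; N4 now bears the methoxymethyl group, C7 and N9. Geometries from B3LYP-D3(BJ)/def2-SVP; on them electronic energies in the gas phase, barriers from the separated molecules. 13.9 kcal/mol at B3LYP-D3(BJ)/def2-SVP, 16.3 kcal/mol at ωB97M-V/def2-TZVP: this step's barrier moves by +2.4 kcal/mol between the two. In its class, 67 steps computed alike, the same change comes to +3.1 kcal/mol in the median and to between +2.0 kcal/mol and +4.2 kcal/mol in eight of ten: this step lies inside that span. The barrier at ωB97M-V/def2-TZVP of a next step computed alike is estimated by its barrier at B3LYP-D3(BJ)/def2-SVP with the class's median added, give or take 1.1 kcal/mol: of the steps counted, eight of ten or more bear that out. If nothing is added, this step's barrier at B3LYP-D3(BJ)/def2-SVP is 2.4 kcal/mol off the one at ωB97M-V/def2-TZVP; adding the median gives 17.0 kcal/mol and leaves 0.7 kcal/mol: within the allowance. The 67 steps counted include this step.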